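`N/[C:5](=[N:7]\[CH3:9])[CH:8]=[O:1]>>N[C:5]1=[N+:7]([CH2-:9])[C@@H:8]1[OH:1]`

As drawn, the reactant is an open chain: an amidine carbon carries an amino group, an aldehyde group and an imine nitrogen that bears a methyl group. The product is a three-membered ring with a hydroxyl group on one ring carbon and a methylene group on the positively charged ring nitrogen. O1-H9 forms, N7-C8 forms, C9-H9 breaks.

In the order reactant end of the path, transition state, product end, the bonds that change have these Wiberg orders (IAO basis, at B3LYP-D3(BJ)/def2-SVP): O1-H9 0.00, 0.56, 0.82; N7-C8 0.05, 0.72, 0.77; C9-H9 0.95, 0.31, 0.01; C9-N7 1.04, 1.11, 1.47; C8-O1 1.89, 1.19, 1.08; N7-C5 1.69, 1.39, 1.22.

N7-C8 is the bond that closes the small ring, between the imine nitrogen and the aldehyde carbon, and C9-H9 is a bond of the methyl group; at the transition state N7-C8, which forms, has gone through 93% of its change in bond order, the most among the bonds that form or break, and C9-H9, which breaks, through 67%, the least.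

The synchronicity at the transition state is 0.89: it is counted only over the bonds that form or break (O1-H9, N7-C8 and C9-H9), not over those that only change their order, and 1 would mean that all of them have gone through the same share of their change in bond order.

Again reactant end, transition state, product end of the path: the named atoms' IAO charges, at B3LYP-D3(BJ)/def2-SVP, in e: C9 -0.28, -0.49, -0.34; H9 0.11, 0.27, 0.35; O1 -0.38, -0.50, -0.48; C8 0.25, 0.20, 0.19; N7 -0.34, -0.13, -0.04; C5 0.20, 0.16, -0.06.

C9 is the methyl carbon of the reactant, drawn in the product as a methylene group with a formal negative charge next to the ring nitrogen. For this carbon, C9 is more negative at the transition state than at either end of the path: by 0.21 e than at the reactant end, by 0.15 e than at the product end.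

N7 is the imine nitrogen, joined to the methyl carbon and to the amidine carbon in the reactant and drawn with a formal positive charge in the ring. In the calculation, the largest shift toward positive charge among the named atoms on the way to the transition state is N7's: 0.21 e.

The Wiberg orders of an atom's own changing bonds, summed at the reactant end of the path, then at the transition state, then at the product end: C9 (C9-H9 and C9-N7): 1.99, 1.42, 1.48, with a value at the transition state that is neither its lowest nor its highest by as much as 0.10; N7 (N7-C8, C9-N7 and N7-C5): 2.78, 3.22, 3.46, with a value at the transition state that is neither its lowest nor its highest by as much as 0.10.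

Where a labelled atom with two or more changing bonds is more negative at the transition state than at either end of the path, the sum of these bonds' orders is lowest at the transition state, by 0.10 or more against both ends, in 95 of every 100 such atoms in the steps computed for this set as this one was, neither lowest nor highest by that much in 5, and highest in 0; C9 belongs to the 5 in which it is neither.

For the passage of H9 from the methyl carbon to the aldehyde oxygen and the closure of the ring at N7 in the same step, the computed path has a barrier of 87.9 kcal/mol in electronic energy above the minimum at the reactant end of the path at ωB97M-V/def2-TZVP//B3LYP-D3(BJ)/def2-SVP in the gas phase.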